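`C[Si](C)(C)[C@H:5]1[CH:4]=[CH:1][O:3]1>>C[Si](C)(C)/[CH:5]=[CH:4]/[CH:1]=[O:3]`

`C[Si](C)(C)O[C@H:5]1[CH:4]=[CH:1][O:3]1>>C[Si](C)(C)O/[CH:5]=[CH:4]/[CH:1]=[O:3]`

The two reactions drawn here belong to one class: read from left to right, each is a four-electron ring opening of a 2H-oxete.

The single change between the two structures is the group on C5: the trimethylsilyl member has a trimethylsilyl group there, bonded through silicon, and the trimethylsiloxy member has a trimethylsiloxy group, bonded through an oxygen atom that carries the silicon. Each starting molecule is a ring of four atoms, three carbons and one oxygen, with one carbon-carbon double bond. Going round the ring, O3 is bonded to C1, C1 is double-bonded to C4, C4 is bonded to C5, and C5 closes back onto O3. The changed group therefore sits directly on an atom that loses a bond. In both reactions one bond breaks, O3-C5, and none forms. O3-C1 rises to a double bond, C4-C5 rises to a double bond, and C1-C4 drops to a single bond. Each product is an open-chain aldehyde, with O3 on C1 at one end of the chain and the group of that member on C5 at the other.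

Both members' barriers are counted from the reactant at its lowest located minimum; each structure is the one optimised at B3LYP-D3(BJ)/def2-SVP, whatever the level of its energy; two barriers that lie 1.0 kcal/mol or less apart count as too close to call; the kind of energy and the medium stay the same throughout: electronic energy, in the gas phase.

At B3LYP/def2-SVP, the trimethylsilyl member has a barrier of 25.5 kcal/mol and the trimethylsiloxy member one of 10.3 kcal/mol; the gap is 15.2 kcal/mol, and the lower barrier is the trimethylsiloxy member's.

The trimethylsilyl member comes to a barrier of 25.4 kcal/mol at B3LYP-D3(BJ)/def2-SVP, the trimethylsiloxy member to one of 9.8 kcal/mol; the trimethylsiloxy member's is the lower by 15.6 kcal/mol.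

Going from B3LYP/def2-SVP to B3LYP-D3(BJ)/def2-SVP, the barrier of the trimethylsilyl member moves by -0.1 kcal/mol, that of the trimethylsiloxy member by -0.5 kcal/mol; the gap between the two, counted as the trimethylsiloxy member's barrier less the trimethylsilyl member's, changes from -15.2 kcal/mol to -15.6 kcal/mol, by 0.4 kcal/mol.

Across 368 counted pairs of 264 reactions in this class, a barrier's move has a median size of 0.5 kcal/mol, a gap's move one of 0.2 kcal/mol, and eight of ten gaps move by no more than 0.4 kcal/mol; the order that is called at B3LYP/def2-SVP, in 294 pairs, stands at B3LYP-D3(BJ)/def2-SVP in 290, is turned round in none and is too close to call in 4; this pair is among those counted.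

For a further pair of this class, the gap at B3LYP/def2-SVP stands for the gap at B3LYP-D3(BJ)/def2-SVP, give or take 0.4 kcal/mol in eight cases of ten; against a gap's 0.2 kcal/mol, a barrier's own median move is 0.5 kcal/mol: twice as much or more; the 0.4 kcal/mol comes from the spread of the gaps' moves and holds nothing of the error of either level.

For this pair the gap's move is 0.4 kcal/mol: within the 0.4 kcal/mol of eight in ten; the order of the two holds, with the trimethylsiloxy member the lower at B3LYP/def2-SVP as at B3LYP-D3(BJ)/def2-SVP.

How often such an estimate holds was counted on some computed cases of the class; for further cases it may hold less often.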